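`C[CH:5]1[CH2:2][C:9](=O)[CH:1]=[CH:4][CH2:3]1`

Two bonds have to be given up in this reaction and no new bond between atoms has to be made: C5-C3 breaks and C2-C9 breaks. The starting material is the six-membered ring `C[CH:5]1[CH2:2][C:9](=O)[CH:1]=[CH:4][CH2:3]1`. Its ring atoms, read in sequence, are C5, C2, C9, C1, C4 and C3. C5 carries a methyl group, C9 is the carbonyl carbon, and C1 and C4 share the ring's double bond. Cutting the ring at the two named places leaves two fragments. One holds C5 and C2 and is the alkene `C[CH:5]=[CH2:2]`. The other holds C9, C1, C4 and C3 and is `O=[C:9]=[CH:1][CH:4]=[CH2:3]`, in which C9 bears two double bonds, one to oxygen and one to C1.

The drawn structures also fix what happens to the four ring bonds that survive. C5-C2 rises to a double bond. C9-C1 rises to a double bond. C1-C4 drops to a single bond. C3-C4 rises to a double bond. All six ring bonds therefore take part, and the reacting atoms form a ring of six atoms at the transition state.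

The structures leave several things open. How high does the energy stand along the way? Where on the path does the transition state lie? Do the bond changes come in one stage or in several? How long are the two breaking bonds at the beginning and at the end of the stretch in which the bonds change?

Two conventions are needed for the answers. On the bonds, by bond order is meant the Wiberg bond order in the IAO basis, by charge the IAO charge. On the energies, energies are given in electronic energy at B3LYP-D3(BJ)/def2-SVP in the gas phase, unless something else is named, and a barrier is counted from the minimum at the reactant end of the path.

The place to begin is the reactant end of the path, and the things to look at there are the two ring bonds that flank the fragment made of C5 and C2. The calculation gives that at 3% of the stretch of the path in which the bonds change the electronic energy at B3LYP-D3(BJ)/def2-SVP in the gas phase is 23.0 kcal/mol above the minimum at the reactant end of the path, with C5-C3 at 1.77 Å (bond order 0.92), C2-C9 at 1.62 Å (0.93).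

The next question concerns the course of the changes between the two ends. For the whole path the calculation finds that along the path the bonds change in one stage. Each of the two breaking bonds has its own midpoint: C5-C3 reaches half of its change at 47% of the stretch of the path in which the bonds change, and C2-C9 reaches half of its change at 52% of that stretch.

Then comes the top of the profile. According to the calculation, the transition state comes at 61% of that stretch, and judged by how far the bond changes have come, the transition state is late. The calculation gives the height of that point as a barrier of 70.1 kcal/mol in electronic energy above the minimum at the reactant end of the path at B3LYP-D3(BJ)/def2-SVP in the gas phase. A single-point energy on the same geometries gives a barrier of 76.5 kcal/mol in electronic energy above the minimum at the reactant end of the path at ωB97M-V/def2-TZVP//B3LYP-D3(BJ)/def2-SVP in the gas phase.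

What remains is the product end, where the alkene and the second fragment are to be looked at as two separate pieces of the former ring, again through the same two distances. There the calculation gives that at 95% of the stretch of the path in which the bonds change the electronic energy at B3LYP-D3(BJ)/def2-SVP in the gas phase is 61.1 kcal/mol above the minimum at the reactant end of the path, with C5-C3 at 2.65 Å (bond order 0.06), C2-C9 at 2.52 Å (0.07).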